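Start with the ring of six atoms in which the bonds change, and read it off the reaction as drawn: `C[Si](C)(C)O/[CH:6]=[CH:9]/[CH:7]=[CH2:4].FC[CH:5]=[O:8]>>C[Si](C)(C)O[C@@H:6]1[CH:9]=[CH:7][CH2:4][O:8][C@H:5]1CF`. Walk round it with me. C4, C7, C9 and C6 are the four-carbon chain of the diene `[CH2:4]=[CH:7]/[CH:9]=[CH:6]/O[Si](C)(C)C`, with the trimethylsilyloxy group on C6. C5 and O8 are the carbonyl of `[O:8]=[CH:5]CF`, with the fluoromethyl group on C5. What has to change? Two bonds form, C6-C5 and C4-O8, and that closes the ring. C6-C9 and C7-C4 each drop to a single bond, C9-C7 rises to a double bond, and C5-O8 drops to a single bond. The transition state is exo. As drawn, from left to right, this step is a hetero-Diels-Alder reaction of a diene with a heterodienophile.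

You now have one saddle point in view. How high is its barrier, and how many numbers can that one barrier carry?

You need a convention before any number: here the level is ωB97M-V/def2-TZVP//B3LYP-D3(BJ)/def2-SVP in the gas phase, energies are told in electronic energy and a barrier is measured from the separated molecules, save where something else is named. The calculation gives a 27.3 kcal/mol barrier at ωB97M-V/def2-TZVP//B3LYP-D3(BJ)/def2-SVP in the gas phase, in electronic energy, above the separated molecules.

Now change the kind of energy and leave everything else alone. Begin with the vibrations. Zero-point energy is the energy of vibration that a molecule keeps even at absolute zero. Include it and you reach a 29.9 kcal/mol barrier at ωB97M-V/def2-TZVP//B3LYP-D3(BJ)/def2-SVP in the gas phase, in electronic energy with zero-point energy, above the separated molecules. What about enthalpy? There you read a 28.6 kcal/mol barrier at ωB97M-V/def2-TZVP//B3LYP-D3(BJ)/def2-SVP in the gas phase, in enthalpy, above the separated molecules. Free energy is the next kind, and here the saddle point stands at a 44.7 kcal/mol barrier at ωB97M-V/def2-TZVP//B3LYP-D3(BJ)/def2-SVP in the gas phase, in free energy (harmonic, 1 atm), above the separated molecules. Give the low modes their other treatment, and the figure is a 44.6 kcal/mol barrier at ωB97M-V/def2-TZVP//B3LYP-D3(BJ)/def2-SVP in the gas phase, in free energy (low modes after Grimme, 1 atm), above the separated molecules. Then comes the standard state. Change it, and the harmonic free energy becomes a 42.8 kcal/mol barrier at ωB97M-V/def2-TZVP//B3LYP-D3(BJ)/def2-SVP in the gas phase, in free energy (harmonic, 1 M), above the separated molecules. With the other treatment of the low modes, you arrive at a 42.7 kcal/mol barrier at ωB97M-V/def2-TZVP//B3LYP-D3(BJ)/def2-SVP in the gas phase, in free energy (low modes after Grimme, 1 M), above the separated molecules.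

Now for the level of theory. With the saddle point and the minima on both sides kept as optimised at B3LYP-D3(BJ)/def2-SVP, the barrier in electronic energy above the separated molecules in the gas phase comes to 19.4 kcal/mol at B3LYP-D3(BJ)/def2-SVP, 27.7 kcal/mol at B3LYP/6-31G(d), 25.6 kcal/mol at B3LYP-D3(BJ)/def2-TZVP, 24.1 kcal/mol at ωB97X-D/def2-SVP and 27.3 kcal/mol at ωB97M-V/def2-TZVP. How does each compare with the level of the geometry? Take them one at a time. To begin with, from B3LYP-D3(BJ)/def2-SVP to B3LYP/6-31G(d)//B3LYP-D3(BJ)/def2-SVP the barrier, counted from the separated molecules, rises by 8.3 kcal/mol; both barriers are in electronic energy in the gas phase. Next, from B3LYP-D3(BJ)/def2-SVP to B3LYP-D3(BJ)/def2-TZVP//B3LYP-D3(BJ)/def2-SVP the barrier, counted from the separated molecules, rises by 6.2 kcal/mol; both barriers are in electronic energy in the gas phase. And for the third, from B3LYP-D3(BJ)/def2-SVP to ωB97X-D/def2-SVP//B3LYP-D3(BJ)/def2-SVP the barrier, counted from the separated molecules, rises by 4.7 kcal/mol; both barriers are in electronic energy in the gas phase.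

Where does the step lead? You find a reaction energy of -17.6 kcal/mol at B3LYP-D3(BJ)/def2-SVP in the gas phase, in electronic energy, between the minima at the two ends of the path. The calculation also returns a reaction energy of -21.2 kcal/mol at ωB97M-V/def2-TZVP//B3LYP-D3(BJ)/def2-SVP in the gas phase, in electronic energy, between the minima at the two ends of the path.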